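`CC[C:6](/[CH:7]=[N:8]/CC#N)=[N+:9]=[N-:5]`

A: Start with what sits where. C6 carries the ethyl group and the diazo unit, with N9 bonded to C6 and N5 at the open end. C7 carries one hydrogen and links C6 to the imine nitrogen N8. N8 carries the cyanomethyl group, which ends in the cyano group.

B: Write the whole step out.

A: As drawn, it is `CC[C:6](/[CH:7]=[N:8]/CC#N)=[N+:9]=[N-:5]>>CC[c:6]1[cH:7][n:8](CC#N)[n:5][n:9]1`.

B: What changes between the two sides of the drawing?

A: The reactant has a formal plus charge on N9 and a formal minus charge on N5, and the product has neither. N8-N5 is the new bond. C7-C6 gains double-bond character. The product has a five-membered ring, and the ethyl group and the cyanomethyl group stay on the atoms that carried them. The step drawn here, read from left to right, is a ring closure of an alpha-diazoimine to a 1,2,3-triazole.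

B: Which structures do the energies belong to?

A: The saddle point and the minima on both sides were optimised at B3LYP-D3(BJ)/def2-SVP. Every other level is a single point on those geometries.

B: Then three things are open. How high is the barrier at that level? What does each of the other levels give for it? And what happens to the reaction energy from level to level?

A: The setting, unless another is named: electronic energy, B3LYP-D3(BJ)/def2-SVP, the gas phase, with a barrier measured from the reactant at its lowest located minimum. The step has a 9.3 kcal/mol barrier at B3LYP-D3(BJ)/def2-SVP in the gas phase, in electronic energy, above the reactant at its lowest located minimum.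

B: Take the single points on the basis set of the geometry.

A: One of them yields a 9.8 kcal/mol barrier at B3LYP/def2-SVP//B3LYP-D3(BJ)/def2-SVP in the gas phase, in electronic energy, above the reactant at its lowest located minimum. The other yields a 9.8 kcal/mol barrier at ωB97X-D/def2-SVP//B3LYP-D3(BJ)/def2-SVP in the gas phase, in electronic energy, above the reactant at its lowest located minimum.

B: And the two on the other basis set?

A: The calculation arrives at a 12.9 kcal/mol barrier at M06-2X/def2-TZVP//B3LYP-D3(BJ)/def2-SVP in the gas phase, in electronic energy, above the reactant at its lowest located minimum. The remaining single point comes to a 9.4 kcal/mol barrier at PBE0-D3(BJ)/def2-TZVP//B3LYP-D3(BJ)/def2-SVP in the gas phase, in electronic energy, above the reactant at its lowest located minimum.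

B: Now the reaction energies, in the same order.

A: The step has a -18.6 kcal/mol reaction energy at B3LYP-D3(BJ)/def2-SVP in the gas phase, in electronic energy, between the reactant and the product, each at its lowest located minimum. Next come a -18.3 kcal/mol reaction energy at B3LYP/def2-SVP//B3LYP-D3(BJ)/def2-SVP in the gas phase, in electronic energy, between the reactant and the product, each at its lowest located minimum and a -25.1 kcal/mol reaction energy at ωB97X-D/def2-SVP//B3LYP-D3(BJ)/def2-SVP in the gas phase, in electronic energy, between the reactant and the product, each at its lowest located minimum. The last two are a -21.0 kcal/mol reaction energy at M06-2X/def2-TZVP//B3LYP-D3(BJ)/def2-SVP in the gas phase, in electronic energy, between the reactant and the product, each at its lowest located minimum and a -23.3 kcal/mol reaction energy at PBE0-D3(BJ)/def2-TZVP//B3LYP-D3(BJ)/def2-SVP in the gas phase, in electronic energy, between the reactant and the product, each at its lowest located minimum.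

B: Back to the barrier, and to the shifts against the level of the geometry. What does the dispersion term do?

A: At B3LYP-D3(BJ)/def2-SVP, in electronic energy, the D3(BJ) dispersion term moves the barrier, counted from the reactant at its lowest located minimum, by 0.5 kcal/mol: the two values count as about the same.

B: And the single point on the same basis set from the other family of names?

A: From B3LYP-D3(BJ)/def2-SVP to ωB97X-D/def2-SVP//B3LYP-D3(BJ)/def2-SVP the barrier, counted from the reactant at its lowest located minimum, moves by 0.5 kcal/mol: the two values count as about the same; both barriers are in electronic energy in the gas phase.

B: Then the two on the other basis set, in turn.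

A: From B3LYP-D3(BJ)/def2-SVP to M06-2X/def2-TZVP//B3LYP-D3(BJ)/def2-SVP the barrier, counted from the reactant at its lowest located minimum, rises by 3.6 kcal/mol; both barriers are in electronic energy in the gas phase. From B3LYP-D3(BJ)/def2-SVP to PBE0-D3(BJ)/def2-TZVP//B3LYP-D3(BJ)/def2-SVP the barrier, counted from the reactant at its lowest located minimum, moves by 0.1 kcal/mol: the two values count as about the same; both barriers are in electronic energy in the gas phase.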